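`C=C[C:9]#[N+:6][O-:7].COC(=O)[C:2]1=[CH:4]CCC1=O`

The ring in which the bonds change has five atoms: C9, N6 and O7 from one molecule, C2 and C4 from the other. The whole reaction, labels on, for later reference: `C=C[C:9]#[N+:6][O-:7].COC(=O)[C:2]1=[CH:4]CCC1=O>>C=C[C:9]1=[N:6][O:7][C@@H:4]2CCC(=O)[C@:2]12C(=O)OC`.

The open-chain molecule is `C=C[C:9]#[N+:6][O-:7]`. C9 is tied to N6 by a triple bond and N6 is tied to O7 by a single bond. N6 carries the formal positive charge and O7 the formal negative charge. C9 has one substituent, a vinyl group, whose double bond lies outside the set of reacting atoms.

The cyclic molecule is `COC(=O)[C:2]1=[CH:4]CCC1=O`, a carbon ring of five atoms holding a ketone and one double bond. That double bond runs between C2 and C4. C2 carries the methyl ester group and is also bonded to the ketone carbon. C4 carries one hydrogen and is bonded to a ring methylene. A second methylene links that one to the ketone carbon.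

Now the change itself. C9-C2 forms and O7-C4 forms, in the same step, so the chain adds across the ring double bond with its carbon end on C2 and its oxygen end on C4. C2-C4 drops to a single bond and C9-N6 drops to a double bond. No bond is drawn as breaking, and the formal charges on N6 and O7 are gone in the product.

The product is `C=C[C:9]1=[N:6][O:7][C@@H:4]2CCC(=O)[C@:2]12C(=O)OC`, a bicycle: the new ring of C9, N6, O7, C4 and C2 shares the C2-C4 edge with the carbon ring. The vinyl group stays on C9, now a ring carbon. C2 bears no hydrogen: it is bonded to C9, C4, the ester carbon and the ketone carbon. C4 keeps its hydrogen and now holds O7. The ketone remains in the carbon ring, next to C2, and both shared atoms are drawn with a defined configuration.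

A card of this reaction's class is counted over 31 reactions that we have computed ourselves, each with a path that joins its two ends; each is, as drawn, a 1,3-dipolar cycloaddition of a nitrile oxide to an alkene; all of them pair a nitrile oxide with a cyclic enone, and have 13 to 17 non-hydrogen atoms in all. Energies are electronic energies at ωB97M-V/def2-TZVP//B3LYP-D3(BJ)/def2-SVP in the gas phase; a barrier counts from the separated molecules. The card's median barrier is 11.9 kcal/mol, and eight of ten of its barriers lie between 7.8 kcal/mol and 14.8 kcal/mol. With each member left out in turn, the median of the others misses its barrier by 2.2 kcal/mol on the mean and comes within two kcal/mol for 58% of them. Made without this reaction, the estimate is 11.9 kcal/mol. The barrier from the calculation itself is 7.9 kcal/mol. This barrier lies at the lower edge of the span in which eight of ten of the card's barriers lie. At 4.0 kcal/mol too high, the estimate's miss is larger than the card's mean error of 2.2 kcal/mol. At the saddle point, C9-C2: between 2.10 Å and 2.29 Å in eight of ten of the card's reactions, 2.20 Å by the card's estimate, 2.24 Å in the calculation; O7-C4: between 2.11 Å and 2.58 Å in eight of ten of the card's reactions, 2.41 Å by the card's estimate, 2.10 Å in the calculation. By how far its bonds have changed, this is an early transition state.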